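A: In `CC(C)c1c2ccc(cc2c[n:7]n1)-c1c2onc(NC)c2ccc1C.[CH3:3][Br:2]>>c1c(cc2c[n+:7]([CH3:3])nc(c2c1)C(C)C)-c1c2onc(NC)c2ccc1C.[Br-:2]`, N7 is a ring nitrogen of the fused heteroarene. One of its ring neighbours is a second nitrogen, bonded to the ring carbon that bears the isopropyl group. Its other ring neighbour is a carbon that carries only hydrogen. C3 is a methyl carbon, with three hydrogens and Br2 on it.

B: And across the arrow?

A: The change drawn is an SN2 attack on an alkyl halide by the ring nitrogen of a pyridine-type heteroarene. N7-C3 forms and C3-Br2 breaks. The substrate and the bromomethane are neutral as drawn; the product side has a formal positive charge on N7 and a bromide anion.

B: How high is the saddle point? Does that figure depend on the kind of energy, and on where the count begins?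

A: For the numbers, barriers count from the separate molecules, as gas-phase electronic energy, save where noted. The source of both geometries and energies is a neural network potential, OrbMol v2. The saddle point of this step stands at a 23.9 kcal/mol barrier above the isolated molecules, in electronic energy. A single initial conformer lies behind the barrier.

B: That is the bare electronic figure. What happens in free energy?

A: The barrier from the isolated molecules rises by 12.4 kcal/mol when free energy (1 atm, 298 K, Grimme's treatment of low modes) takes the place of electronic energy. The calculation places the saddle point at a 36.3 kcal/mol barrier above the separate molecules, in free energy.

B: What does the treatment of the low modes do there?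

A: It gives each vibration an entropy between that of a harmonic oscillator and that of a free rotor, the softer vibrations lying closer to the rotor, while zero-point energy and enthalpy stay harmonic.

B: Where else can the count begin?

A: The same saddle point also carries a 28.2 kcal/mol barrier above the complex of the two partners, in electronic energy. The electronic barrier is 4.3 kcal/mol higher from the complex of both partners than from the separate molecules. Beside it stands a 30.1 kcal/mol barrier above the partners' complex, in free energy. The potential was built to copy ωB97M-V with def2-TZVPD.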